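Question: which bonds are broken and which are made in `COC(=O)[C:7]1=[C:4](c2cc(F)cc(F)c2)[CH2:9][C:1](=O)[O:6][CH2:5]1>>COC(=O)[C:7]([C:4](c1cc(F)cc(F)c1)=[CH2:9])=[CH2:5].O=[C:1]=[O:6]`?

The step drawn here, read from left to right, is a retro-hetero-Diels-Alder loss of carbon dioxide from a 3,6-dihydro-2-pyranone to a diene.

C9-C1 and C5-O6 have to be broken, and no two atoms that are unbonded on the left side become bonded on the right. Between atoms already joined, C9-C4 rises to a double bond, C7-C5 rises to a double bond, and O6-C1 rises to a double bond. C4-C7 drops to a single bond.

The reactant is a six-membered cyclic ester with one oxygen in its ring. In it, C1 is the carbonyl carbon, carrying a doubly bonded oxygen beside the ring oxygen O6, and O6 links C1 to the methylene carbon C5. C9, also a methylene carbon, stands between C1 and C4.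

The right side holds two molecules. One is carbon dioxide, made of C1, O6 and the carbonyl oxygen of the reactant. The other is an open-chain diene, whose four-carbon chain runs C5, C7, C4, C9, with C5 and C9 as its two ends. At the reacting atoms, C7 carries a methyl ester group, and C4 carries a phenyl ring with two fluorine atoms, each meta to C4.

Energies, geometries and harmonic frequencies alike come from B3LYP-D3(BJ)/def2-SVP, gas phase; the class is one in which one molecule becomes two; both reaction energies are taken between the separate, relaxed molecules of the two sides, the reactant side's energy being taken off the product side's. The correction of this step is -3.6 kcal/mol: its reaction energy is 3.1 kcal/mol in electronic energy and -0.5 kcal/mol with zero-point energy. The correction is a change in zero-point energy, the energy that every vibration keeps even at absolute zero: where one molecule splits, some of its vibrations turn into translation and rotation of the two parts, which takes from the product side's zero-point energy. For the 8,144 computed steps of whatever class in which one molecule becomes two, the largest with 24 non-hydrogen atoms, the corrections have their median at -3.8 kcal/mol; -5.0 kcal/mol to -2.4 kcal/mol holds four in five; so a step of no known class is estimated by its electronic reaction energy less 3.8 kcal/mol, with 1.4 kcal/mol as the margin. For the 492 steps counted in this class alone the correction has a median of -3.6 kcal/mol and spans -3.9 kcal/mol to -3.3 kcal/mol in four cases of five; this step's own correction lies inside that range. The class's rule gives a further step's reaction energy with zero-point energy as its electronic reaction energy less 3.6 kcal/mol, give or take 0.3 kcal/mol, as far as that range reaches from the median; such a margin covers the correction alone and says nothing of how accurate either reaction energy is. On this step the coarser rule gives -0.7 kcal/mol against -0.5 kcal/mol computed: 0.2 kcal/mol apart, inside the coarser rule's margin of 1.4 kcal/mol. The class's rule on this step: 3.1 kcal/mol less 3.6 kcal/mol gives -0.5 kcal/mol, which is the computed value to the tenth; of the two the class's rule lands nearer.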